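How does the barrier of the exo ring closure of `[CH2:8]=[CH:7]/[CH:5]=[CH:1]/OC` with an alkene respond when the nitro group of `C/[CH:3]=[CH:4]/[N+](=O)[O-]` is exchanged for the cyano group of `C/C=C/C#N`?

The drawn structures settle the setting. In the diene, C1 carries the methoxy group, C8 is the bare methylene end, and C5 and C7 lie between them. In the alkene, C3 carries a methyl group and C4 carries the group that varies. Two new bonds form, C8-C4 and C1-C3, and the product holds a six-membered ring. C7-C5 rises to a double bond, while C8-C7, C5-C1 and C4-C3 each drop to a single bond. The varied group therefore sits directly on an atom that gains a bond, and the methyl group sits on its neighbour, which gains the other one.

The forecaster reasoned that the nitro group would be the stronger acceptor of the two. The forecaster argued that it would pull the accepting orbital of the alkene down further. A stronger interaction with the donating orbital of the diene should then give the nitro member the lower barrier. The forecaster also thought that the nitro group would polarise the alkene more. It guessed a size for the gap between the two barriers as well.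

What follows is electronic energy at ωB97M-V/def2-TZVP on geometries from B3LYP-D3(BJ)/def2-SVP in the gas phase wherever nothing else is named, with each barrier counted from the separated molecules. The blind forecast that the nitro member would have the lower barrier holds: the barrier in electronic energy above the separated molecules at ωB97M-V/def2-TZVP//B3LYP-D3(BJ)/def2-SVP in the gas phase for the nitro member, 17.7 kcal/mol, is lower than that for the cyano member, 21.8 kcal/mol. On the size of the gap, the blind forecast of 4.0 kcal/mol for the gap by which the nitro member would lie below the other, both barriers taken in electronic energy above the separated molecules at ωB97M-V/def2-TZVP//B3LYP-D3(BJ)/def2-SVP in the gas phase, came out 0.1 kcal/mol too small, which counts as a hit. With the group on C4 as the one change, the barrier in electronic energy above the separated molecules at ωB97M-V/def2-TZVP//B3LYP-D3(BJ)/def2-SVP in the gas phase of the nitro member lies 4.1 kcal/mol below that of the cyano member.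

The transition states come next. Both are exo, with the reacting atoms in a ring of six atoms. By bond order is meant the Wiberg bond order in the IAO basis, by charge the IAO charge, at B3LYP-D3(BJ)/def2-SVP. The transition state is early in both members. C4 carries the exchanged group. The two new bonds are the ones to ask about now, C8-C4 on that atom and C1-C3 on its neighbour. In the optimised structures, C1-C3 at the transition state of the nitro member, 2.18 Å, is shorter than C8-C4, 2.27 Å, and C1-C3 at the transition state of the cyano member, 2.18 Å, is shorter than C8-C4, 2.28 Å. Across the pair, the two members are about the same in the C8-C4 distance, the C1-C3 distance, the charge on C8, the charge on C1 and the charge on C3, all at the transition state. On the substituted carbon itself, the charge on C4 at the transition state of the cyano member, -0.19 e, is more negative than that at the transition state of the nitro member, -0.11 e.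

The step ends in the closed ring, and the reaction energy in electronic energy between the separate, relaxed molecules of the two sides at ωB97M-V/def2-TZVP//B3LYP-D3(BJ)/def2-SVP in the gas phase for the cyano member, -40.9 kcal/mol, is higher than that for the nitro member, -44.1 kcal/mol. Turning to the method that supplied the geometries, the barrier in electronic energy above the separated molecules at B3LYP-D3(BJ)/def2-SVP in the gas phase for the nitro member, 11.0 kcal/mol, is lower than that for the cyano member, 16.0 kcal/mol.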